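Let us start at the reactant end of the path, with both partners on the board and every bond as drawn: `O=C1CC[N+:5](=[CH2:9])[N-:4]1.CNC(=O)[CH:3]=[CH2:6]>>CNC(=O)[C@@H:3]1[N:4]2C(=O)CC[N:5]2[CH2:9][CH2:6]1`.

The left-hand partner is built on a five-membered ring with one carbonyl group and two methylene groups in it. The remaining ring atoms are N5 and N4, bonded to each other. N5 carries the formal positive charge and a double bond to C9, a methylene carbon outside the ring. N4 carries the formal negative charge and is bonded to the carbonyl carbon. The right-hand partner has the double bond C6-C3. C6 is a terminal methylene carbon, and C3 bears the methylcarbamoyl group.

The step drawn here, read from left to right, is a 1,3-dipolar cycloaddition of an azomethine imine to an alkene.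

Reading across the arrow, two bonds form: C9-C6 and N4-C3. C9-N5 drops to a single bond, and C6-C3 drops to a single bond. The product as drawn has two five-membered rings that share a nitrogen-nitrogen bond. C3, N4, N5, C9 and C6 make up the new ring, and the methylcarbamoyl group stays on C3. The formal charges on N4 and N5 are gone on the right of the arrow. The path we follow runs through an endo transition state, with the carbonyl of the methylcarbamoyl group s-cis to the double bond C6-C3. What is open is where that transition state lies and how the two new bonds share out the path, and we take these in turn.

We fix our terms now: the setting, unless another is named: electronic energy, B3LYP-D3(BJ)/def2-SVP, the gas phase, with a barrier measured from the complex of the two partners. By bond order is meant the Wiberg bond order in the IAO basis, by charge the IAO charge.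

Let us look at the atom pairs C9 and C6, N4 and C3: the point at 3% of the stretch of the path in which the bonds change has an electronic energy at B3LYP-D3(BJ)/def2-SVP in the gas phase of 3.3 kcal/mol above the complex of the two partners, with 2.61 Å for C9-C6 (bond order 0.09), 2.67 Å for N4-C3 (0.06).

Where does the transition state lie? 37% of the stretch of the path in which the bonds change lies before the transition state. Judged by how far the bond changes have come at the transition state, 35% on average (under 40% early, over 60% late), the transition state is early; the per cent of the stretch says where it lies on the way, which is another measure.

How high is it? The climb comes out as a barrier that comes to 10.0 kcal/mol above the complex of the two partners, in electronic energy at B3LYP-D3(BJ)/def2-SVP in the gas phase. Beside it we write a barrier that comes to 13.8 kcal/mol above the complex of the two partners, in electronic energy at ωB97M-V/def2-TZVP//B3LYP-D3(BJ)/def2-SVP in the gas phase.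

Do the two new bonds change together or one after the other? Along the path N4-C3 lags behind C9-C6. C9-C6 is half changed at 39% of the stretch of the path in which the bonds change, and N4-C3 is half changed at 65% of that stretch. Along the path the bonds change in one stage.

We go back to C9-C6 and N4-C3 on the board: the point at 37% of the stretch of the path in which the bonds change has an electronic energy at B3LYP-D3(BJ)/def2-SVP in the gas phase of 10.0 kcal/mol above the complex of the two partners, with 2.04 Å for C9-C6 (bond order 0.48), 2.41 Å for N4-C3 (0.23).

At 37% of that stretch the path is not yet at its end: the energy there lies 34.4 kcal/mol above the minimum at the product end of the path. The calculation gives a reaction energy that comes to -24.4 kcal/mol between the minima at the two ends of the path, in electronic energy at B3LYP-D3(BJ)/def2-SVP in the gas phase.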